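`c1ccc([C:8]2=[N:6][C@H:7](c3ccoc3)[CH2:3]2)cc1>>c1ccc([C:8](/[N:6]=[CH:7]/c2ccoc2)=[CH2:3])cc1`

`FC(F)(F)O[C@H:7]1[CH2:3][C:8](c2ccccc2)=[N:6]1>>FC(F)(F)O/[CH:7]=[N:6]/[C:8](c1ccccc1)=[CH2:3]`

One class holds both reactions shown: taken from left to right as drawn, either one is a four-electron ring opening of a 1-azetine.

Both reactions start from the same kind of ring, and the reacting atoms carry the same labels in each. On the left-hand side stands a four-membered ring of C3, C7, N6 and C8. C3 is a methylene carbon, C8 carries a phenyl ring and a double bond to N6, and C7 carries one hydrogen and the group that varies. On the right-hand side the ring is gone, and the four atoms form an open chain in the order C3, C8, N6, C7, with a methylene end at C3.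

The bond changes are the same for the 3-furyl member and the trifluoromethoxy member. C3-C7 breaks, and this opens the ring. C3-C8 rises to a double bond, N6-C7 rises to a double bond, and C8-N6 drops to a single bond.

The one changed group stands directly on C7, an atom whose bonds change. In the 3-furyl member it is a furan ring, joined to C7 through a ring carbon that is not next to the ring oxygen. In the trifluoromethoxy member it is joined to C7 through its oxygen, and that oxygen carries a carbon with three fluorines. On the left-hand side C7 is a ring atom and a stereocentre as drawn. On the right-hand side it is the far end of the chain, and the group stands on that end.

Two reaction energies within 1.0 kcal/mol of each other are too close to call; otherwise the more negative one is named as the lower; the four reaction energies are electronic energies, computed at B3LYP-D3(BJ)/def2-SVP; the same structures, those optimised in the gas phase, are used in both media; both reaction energies are defined alike: the difference between the reactant and the product, each at its lowest located minimum, with the left-hand side subtracted.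

In the gas phase the 3-furyl member shows a reaction energy of -7.5 kcal/mol, the trifluoromethoxy member one of -6.8 kcal/mol: a difference of 0.7 kcal/mol, too close to call.

In a conductor-like polarizable continuum model of toluene the reaction energy of the 3-furyl member is -7.0 kcal/mol and that of the trifluoromethoxy member -5.8 kcal/mol: the 3-furyl member is lower in reaction energy by 1.2 kcal/mol.

Subtracting the 3-furyl member's reaction energy from the trifluoromethoxy member's gives the energy of a formal exchange: the trifluoromethoxy member's reaction forwards, the 3-furyl member's backwards.

The shifts from the gas phase to the conductor-like model of toluene are +0.5 kcal/mol (the 3-furyl member) and +1.0 kcal/mol (the trifluoromethoxy member); the difference was +0.7 kcal/mol and becomes +1.2 kcal/mol: a change of 0.5 kcal/mol.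

Within the class (313 counted pairs from 264 reactions), signs aside, the median is 0.5 kcal/mol for a reaction energy's shift and 0.2 kcal/mol for a difference's change, and 0.5 kcal/mol bounds the change in eight pairs out of ten; ranking is possible in the gas phase for 232 pairs: in the conductor-like model of toluene the ranking comes out the same in 225, opposite in none, too close to call in 7; this pair was itself counted.

Given a further pair from this class, the difference in the gas phase is kept as the estimate in the conductor-like model of toluene, with 0.5 kcal/mol either way covering eight cases out of ten; the ranking is kept in 225 of 232 ranked pairs; single reaction energies are shifted at least twice as much, 0.5 kcal/mol against 0.2 kcal/mol in the median; the counts compare one setting with the other and give no verdict on the continuum model.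

Held against that rule, this pair's difference changes by 0.5 kcal/mol, within the rule's 0.5 kcal/mol; in the gas phase no lower member can be named, while in the conductor-like model of toluene the 3-furyl member lies lower.

How often such an estimate holds was counted on some computed cases of the class; for further cases it may hold less often.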